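Start with the reactant as drawn, `CC(C)C[C:5](/[CH:4]=[CH:8]\[CH:2]=[CH2:1])=[O:6]`. The ketone carbon C5 carries an isobutyl group on one side and the chain C4, C8, C2, C1 on the other. C1 is an unsubstituted methylene end. The double bond between C4 and C8 is drawn with C5 and C2 on the same side. The product `CC(C)C[C:5]1=[CH:4][CH:8]=[CH:2][CH2:1][O:6]1` is a six-membered ring that holds one oxygen atom, and the isobutyl group still sits on C5.

Only one new bond is needed: C1-O6 forms. The rest is a shift of double bonds along the chain. C5-O6 drops to a single bond, C4-C5 rises to a double bond, C8-C4 drops to a single bond, C2-C8 rises to a double bond, and C1-C2 drops to a single bond.

What would one expect from these drawings alone? The forecaster reasoned that this is a thermal ring closure of a six-atom array, and it reasoned that such a closure should run through a single arrangement in one continuous stage. The forecaster assumed that the loss of the carbonyl double bond would be roughly paid back by the new carbon-oxygen single bond. For an energetically balanced closure the transition state should then lie near the middle of the path. The forecaster thought the oxygen end would be a good nucleophilic partner for the open methylene end, and it expected a barrier below that of an all-carbon closure. The isobutyl group was expected to change the outcome only slightly.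

Now the path itself, from the open chain toward the ring. Two conventions come in here: what follows is electronic energy at B3LYP-D3(BJ)/def2-SVP in the gas phase wherever nothing else is named, with each barrier counted from the minimum at the reactant end of the path, and by bond order is meant the Wiberg bond order in the IAO basis. The distance to watch is the one between the methylene carbon and the carbonyl oxygen. On the way up, at 26% of the stretch of the path in which the bonds change the electronic energy at B3LYP-D3(BJ)/def2-SVP in the gas phase is 14.6 kcal/mol above the minimum at the reactant end of the path, with C1-O6 at 2.13 Å (bond order 0.21). Where is the top? According to the calculation, the transition state lies at 44% of the stretch of the path in which the bonds change. Regarding that position, the blind forecast that the transition state would be central does not hold: judged by how far the bond changes have come, the transition state is early.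

How high is the top? The path's own level yields a barrier in electronic energy above the minimum at the reactant end of the path at B3LYP-D3(BJ)/def2-SVP in the gas phase that comes to 16.1 kcal/mol. A single-point check on the same geometries returns a barrier in electronic energy above the minimum at the reactant end of the path at ωB97M-V/def2-TZVP//B3LYP-D3(BJ)/def2-SVP in the gas phase that comes to 16.5 kcal/mol. The blind forecast of 23.0 kcal/mol for the barrier in electronic energy above the minimum at the reactant end of the path at B3LYP-D3(BJ)/def2-SVP in the gas phase lies 6.9 kcal/mol over the calculated value.

Beyond the top the same contact is the thing to look at, now at the ring end of the stretch: at 98% of the stretch of the path in which the bonds change the electronic energy at B3LYP-D3(BJ)/def2-SVP in the gas phase is 1.4 kcal/mol above the minimum at the reactant end of the path, with C1-O6 at 1.50 Å (bond order 0.88). As to how the bond changes are spread along the way, the blind forecast that the path would run in one stage holds: along the path the bonds change in one stage.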